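The step as drawn is `CC[C@@H](NC(=O)c1c(C)nn2ccc[n:9]c12)c1ccc(OC)cc1.[CH3:3][Br:4]>>CC[C@@H](NC(=O)c1c(C)nn2ccc[n+:9]([CH3:3])c12)c1ccc(OC)cc1.[Br-:4]`. The substrate holds a five-membered ring fused to a six-membered ring, and the five-membered ring carries a methyl group and an amide group. N9 stands in the six-membered ring and bears no substituent in the substrate. One neighbour of N9 is a ring carbon with a hydrogen. The other is a fusion carbon, which is bonded to the ring carbon bearing the amide group. C3 bears three hydrogens and Br4. Two bonds change: N9-C3 forms and C3-Br4 breaks. In the product, N9 carries the methyl group and a formal positive charge, and bromide stands apart as an anion. The change drawn is a substitution of halide by the ring nitrogen of a pyridine-type ring.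

The forecaster reasoned that two neutral partners would become a separated charge pair, and it expected only the attraction between cation and bromide to ease the barrier. The forecaster judged that the ring system would be electron-poor and that N9 would be a somewhat weaker nucleophile than pyridine. The forecaster expected a contact between the amide hydrogen and N9 that would have to be weakened, and it thought the same hydrogen could stabilise the departing bromide. The forecaster concluded that the transition state should be late. It expected this late character to stretch the carbon-bromine bond strongly, and it reasoned that the forming bond should be fairly short because charge separation needs substantial bond formation.

The calculation begins with C3-Br4 at 1.94 Å at the reactant end of the path. The saddle point shows lengths of 1.90 Å for N9-C3 and 2.50 Å for C3-Br4 in the transition state, with N9-C3-Br4 at 173° at the transition state. The blind guess of 2.05 Å for N9-C3 in the transition structure is 0.15 Å longer than the calculated value. As to the bond to bromine, the forecast of 2.50 Å for C3-Br4 is exactly the calculated value. Bond orders (Wiberg) and charges stem from GFN2-xTB. The computed saddle point shows N9-C3 with a bond order of 0.42 at the transition state and C3-Br4 with a bond order of 0.51. Which partner gives electrons? The substrate has given up charge at the transition state, and the bromomethane has taken up charge at the saddle point. The product side has N9-C3 of length 1.47 Å at the product end of the path.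

Energies and coordinates were produced by OrbMol v2, which is a neural network potential. How high is the step? For the energy, the measure is gas-phase free energy (low modes after Grimme, 298 K, 1 atm), from the partners' complex, if nothing else is said. The calculation finds a barrier of 42.9 kcal/mol. The blind forecast of 27.0 kcal/mol for the barrier lies 15.9 kcal/mol under the calculated value. The path started from a single initial conformer. The potential imitates ωB97M-V/def2-TZVPD.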